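Look at the two structures as drawn, and you will see how much of this case can be read without any number. The methyl member is `C=[C:4]([C:6](N)=[C:8]=O)[CH2:5]C`, and it gives `C=[C:4]=[C:6](N)[C:8](=O)[CH2:5]C`. The hydrogen member is `C=[C:4]([C:6](N)=[C:8]=O)[CH3:5]`, and it gives `C=[C:4]=[C:6](N)[C:8](=O)[CH3:5]`. In both reactants C4 carries a terminal methylene group, the carbon C5 and the carbon C6. C6 bears the amino group and is double-bonded to C8, and C8 is double-bonded to oxygen.

What must happen between reactant and product? C5-C4 breaks. C5-C8 forms. In the product C5 sits on the carbonyl carbon C8, C6-C8 has dropped to a single bond, and C4 stands between two double bonds. C4, C6, C8 and C5 are the reacting atoms, and at the saddle point they make a ring of four.

Now, where is the one change? It is on C5 itself, the atom that gives up one bond and takes up another. In the hydrogen member C5 is a methyl carbon with three hydrogens; in the methyl member one of those hydrogens is replaced by a methyl group, and the group that shifts is an ethyl group. The change sits directly on a reacting atom.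

That leaves you with questions. How high is the barrier in each member? What charge does C5 carry at the saddle point? How do the two reaction energies compare?

For the energies you need a convention: the level is B3LYP-D3/TZVP in the gas phase and the energies are given in electronic energy, unless something else is named; a barrier is counted from the reactant as the data set optimised it on its own. The energies are the RGD1 data set's own, at B3LYP-D3/TZVP; the set assigned each saddle point to its reaction with a trained classifier and reports no path followed from any of them at a DFT level; bond orders and charges are ours, at B3LYP-D3(BJ)/def2-SVP on the data set's geometries. With that in place, the calculation gives the barriers: from the hydrogen member to the methyl member the barrier in electronic energy at B3LYP-D3/TZVP in the gas phase (above the reactant as the data set optimised it on its own) goes up by 1.1 kcal/mol, from 67.3 kcal/mol to 68.4 kcal/mol.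

Next, look at the saddle points. One note on the quantities used: charges are IAO charges and bond orders are Wiberg bond orders in the IAO basis, at B3LYP-D3(BJ)/def2-SVP on the data set's geometries. The changed group stands on C5, and the two bonds of C5 are the ones to ask about. What does the calculation find for them, and for the neighbouring atoms? It finds that the two members are about the same in the share of its change in bond order that C5-C8 has made, the share of its change in bond order that C5-C4 has made, the charge on C4 and the charge on C8, all at the transition state. As for where the saddle point lies between the two sides, the transition state is central in both members.

What differs, then? Turn to C5 itself, the atom that carries the changed group. The calculation finds that the charge on C5 at the transition state of the methyl member, -0.32 e, is more positive than that at the transition state of the hydrogen member, -0.50 e.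

One question remains, the energy between reactant and product. Here the calculation finds that the reaction energy in electronic energy at B3LYP-D3/TZVP in the gas phase (between the molecules of the two sides, each as the data set optimised it on its own) for the methyl member, -1.7 kcal/mol, is higher than that for the hydrogen member, -3.0 kcal/mol.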